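Before asking what differs, fix what does not, and the drawn reaction of the isopropoxy member shows the shared core: `CS[C:6](=[S:5])[O:1][c:2]1ccc(OC(C)C)cc1>>CS[C:6]([S:5][c:2]1ccc(OC(C)C)cc1)=[O:1]`. In both reactions the aryl ring moves within one molecule from oxygen to sulfur: C2-S5 forms and C2-O1 breaks. C6 stays bonded to both O1 and S5, and in the drawing O1-C6 rises to a double bond while C6-S5 drops to a single bond. The methyl group on the other sulfur stays where it is.

What, then, has been changed? One group only. The hydrogen member, `CS[C:6](=[S:5])[O:1][c:2]1ccccc1`, has a hydrogen on the ring carbon opposite C2, and the isopropoxy member has the isopropoxy group on that carbon. That carbon stands three ring bonds from C2. It gains and loses no bond, and it is next to no atom that does.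

Three things have to be known. Does a group in this position touch the barrier at all, and in which direction? Does it show at the transition state? Does it show at the end of the step?

Any energy needs a stated convention. Energies are given in electronic energy at ωB97M-V/def2-TZVP//B3LYP-D3(BJ)/def2-SVP in the gas phase and a barrier is counted from the reactant at its lowest located minimum, unless something else is named. For this pair, from the hydrogen member to the isopropoxy member the barrier in electronic energy above the reactant at its lowest located minimum at ωB97M-V/def2-TZVP//B3LYP-D3(BJ)/def2-SVP in the gas phase goes up by 2.1 kcal/mol, from 41.9 kcal/mol to 44.0 kcal/mol.

A barrier says nothing yet about the structure at its top, and each member's transition state has to be examined in turn. Bond orders are Wiberg bond orders in the IAO basis and charges are IAO charges, at B3LYP-D3(BJ)/def2-SVP. Where on the path does each transition state stand? In this pair, the transition state is central in both members.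

The group stands on the ring that holds C2, and the bond to ask about next is the new one, C2-S5. Then comes C2-O1, the one being lost. How far has each come, how evenly do they change, and what charge do O1 and S5 carry? On these counts, the two members are about the same in the mean share of their change in bond order that the two forming and breaking bonds have made, the charge on O1, the charge on S5 and the synchronicity, all at the transition state.

What of C2 itself? The calculation places 0.16 e on C2 at the transition state of the hydrogen member, beside 0.14 e on C2 at the transition state of the isopropoxy member.

Where does the step end in each member? Here the reaction energy in electronic energy between the reactant and the product, each at its lowest located minimum at ωB97M-V/def2-TZVP//B3LYP-D3(BJ)/def2-SVP in the gas phase for the isopropoxy member, -15.9 kcal/mol, is lower than that for the hydrogen member, -14.7 kcal/mol.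

One pair of barriers remains to be examined, taken from the method that supplied the geometries. The barrier in electronic energy above the reactant at its lowest located minimum at B3LYP-D3(BJ)/def2-SVP in the gas phase for the hydrogen member, 40.4 kcal/mol, is lower than that for the isopropoxy member, 42.3 kcal/mol.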